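One bond has to be made and one has to be broken in `COC(=O)C[C:5]1=[CH:1][CH:6]=[CH:4][C@:9]1(C)[CH:8]=O>>COC(=O)C[C@@:5]1([CH:8]=O)[CH:1]=[CH:6][CH:4]=[C:9]1C`. C8-C5 forms. C8-C9 breaks. The step drawn here, read from left to right, is a [1,5]-sigmatropic shift of an acyl group around a cyclopentadiene ring.

The reactant is built on a five-membered carbon ring whose atoms run C5, C1, C6, C4, C9 and back to C5. Its two ring double bonds are C5-C1 and C6-C4, joined through the single bond C1-C6. C9 is the one saturated ring atom: it carries a methyl group and a formyl group, and it bears no hydrogen. The carbon of that formyl group is C8, and this formyl group is the acyl group of the shift; C8 keeps its hydrogen and its oxygen on both sides of the arrow. C5, the ring neighbour of C9, carries a side chain, a methylene group joined to a methyl ester. C1, C6 and C4 each bear one hydrogen. C5 and C9 are directly bonded in the ring, and that ring bond is single in both structures. Within the ring, C5-C1 drops to a single bond and C6-C4 drops to a single bond, while C1-C6 rises to a double bond and C9-C4 rises to a double bond. In the product the saturated ring atom is C5, which bears the new formyl substituent beside the ester side chain, and C9 is an alkene carbon bearing the methyl group. C9 is a stereocentre in the reactant and C5 is one in the product, each drawn with a single defined configuration.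

The geometries come from B3LYP-D3(BJ)/def2-SVP; the barriers, electronic energies in the gas phase, count from the reactant at its lowest located minimum. At B3LYP/def2-SVP this step's barrier is 12.3 kcal/mol, at B3LYP-D3(BJ)/def2-SVP 14.5 kcal/mol: a move by +2.2 kcal/mol. Its class, 136 steps computed alike, has a median of +0.4 kcal/mol for that change, with eight of ten from -0.3 kcal/mol to +1.2 kcal/mol: this step lies over the upper end of that span. The class's median move, +0.4 kcal/mol, is small: what counts on a next step of this class computed alike is the allowance: the barrier at B3LYP/def2-SVP with the median added came within 0.8 kcal/mol of the barrier at B3LYP-D3(BJ)/def2-SVP in eight of ten or more of these steps. For this step the sum did not come within the allowance: 12.7 kcal/mol, 1.8 kcal/mol from its barrier at B3LYP-D3(BJ)/def2-SVP; taken as it is, the barrier at B3LYP/def2-SVP misses that at B3LYP-D3(BJ)/def2-SVP by 2.2 kcal/mol; this step is itself among the 136 steps counted.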